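On the left of the scheme stand a ketene carrying one methyl group and an aromatic aldehyde with a methoxy group on its ring: `C[CH:8]=[C:9]=O.COc1ccccc1[CH:1]=[O:5]>>COc1ccccc1[C@@H:1]1[C@H:8](C)[C:9](=O)[O:5]1`. Start with the ketene. C8 holds the methyl group and one hydrogen, and it is double-bonded to C9. C9 bears no hydrogen: its two neighbours are C8 and the ketene oxygen, with a double bond on each side. Now the aldehyde. C1 holds one hydrogen and the aromatic ring, and it is double-bonded to O5. The methoxy group stands on the ring carbon next to the one that bears C1, so it is ortho to the aldehyde group.

Now read across to the right side of the scheme. The product is a lactone with a ring of four atoms: three carbons and one oxygen. Walk round that ring: C1 to C8, C8 to C9, C9 to O5, and O5 back to C1. Two bonds form, C8-C1 and C9-O5. C8-C9 drops to a single bond, and so does C1-O5. The aldehyde oxygen ends up as the ring oxygen of the lactone, and the ketene oxygen ends up as its carbonyl oxygen. Every atom of the two starting molecules is still there in the product. The aromatic ring and the methoxy group come through as drawn, and the methyl group stays on C8. The aryl group and the methyl group end up on neighbouring ring carbons. C1 and C8 each carry four different groups, so the drawn product has two stereocentres.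

No structure was relaxed in a solvent: each number there rests on single points at the gas-phase geometries and is set against the gas phase; energies are electronic, at B3LYP-D3(BJ)/def2-SVP, the barrier counted from the complex of the two partners; 0.5 kcal/mol or less counts as about the same. The calculation finds a barrier of 23.2 kcal/mol in the gas phase for this step. Acetonitrile lowers the barrier by 0.5 kcal/mol in the conductor-like model and lowers it by 0.8 kcal/mol in SMD: the first counts as about the same as in the gas phase. Toluene lowers the barrier by 0.2 kcal/mol in the conductor-like model and lowers it by 0.4 kcal/mol in SMD: both count as about the same as in the gas phase. Between the two solvents in the conductor-like model the barrier differs by 0.3 kcal/mol, which counts as about the same. Charges are IAO charges. The labelled atoms are C1, the aldehyde carbon; O5, the aldehyde oxygen; C8, the ketene carbon that bears the methyl group; and C9, the ketene carbon that bears the oxygen; at them C8-C1 and C9-O5 form, while C8-C9 and C1-O5 drop to single bonds. The labelled atoms bear 0.14 e less charge, whatever its sign, at the transition state than at the reactant end of the path. Of every 100 steps computed alike whose labelled atoms bear over 0.10 e less charge, signs aside, at the transition state, acetonitrile in the conductor-like model lowers the barrier in 30, leaves it about the same in 35 and raises it in 35: this step is one of the 35 with about the same barrier; in SMD acetonitrile lowers this step's barrier.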